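`Fc1c(F)c(F)c(/[CH:2]=[CH:9]/[O:5][CH2:8][CH:1]=[CH2:7])c(F)c1F`

C2 bears the pentafluorophenyl ring and a double bond to C9, and C9 carries O5. O5 links to C8, a methylene next to C1, and C1 is double bonded to the terminal methylene C7. No further group stands on C1, C7, C8 or C9. Drawn with its labels, the step is `Fc1c(F)c(F)c(/[CH:2]=[CH:9]/[O:5][CH2:8][CH:1]=[CH2:7])c(F)c1F>>Fc1c(F)c(F)c([C@H:2]([CH2:7][CH:1]=[CH2:8])[CH:9]=[O:5])c(F)c1F`. The step drawn here, read from left to right, is a Claisen-type [3,3]-sigmatropic rearrangement of an allyl vinyl or allyl aryl ether, sulfide or amine. O5-C8 breaks and C2-C7 forms. C9-O5 and C8-C1 each rise to a double bond. C2-C9 and C1-C7 each drop to a single bond. At the saddle point the reacting atoms form a ring of six atoms, in a chair.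

The forecaster reasoned that a new carbonyl and a new carbon-carbon sigma bond would outweigh the lost enol ether and pi bond. It expected the lost conjugation of the ring with C2-C9 to trim that release of energy. The forecaster argued that the fluorinated ring should ease a developing negative charge on the aldehyde side. The barrier should then sit slightly below that of the bare parent ether.

For the energies that come next, the level is ωB97M-V/def2-TZVP//B3LYP-D3(BJ)/def2-SVP in the gas phase, the energies are given in electronic energy and a barrier is counted from the reactant at its lowest located minimum, unless something else is named. The calculation gives a 32.4 kcal/mol barrier above the reactant at its lowest located minimum, in electronic energy at ωB97M-V/def2-TZVP//B3LYP-D3(BJ)/def2-SVP in the gas phase. The blind forecast of 25.0 kcal/mol for the barrier in electronic energy above the reactant at its lowest located minimum at ωB97M-V/def2-TZVP//B3LYP-D3(BJ)/def2-SVP in the gas phase turned out 7.4 kcal/mol too low.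

The electronic figure is one way among several to state this climb. Zero-point energy comes next, with a 30.9 kcal/mol barrier above the reactant at its lowest located minimum, in electronic energy with zero-point energy at ωB97M-V/def2-TZVP//B3LYP-D3(BJ)/def2-SVP in the gas phase. The enthalpy of activation is the enthalpy of the saddle point minus that of the reactant, the heat taken up on reaching the saddle point at constant pressure. That quantity appears as a 30.4 kcal/mol barrier above the reactant at its lowest located minimum, in enthalpy at ωB97M-V/def2-TZVP//B3LYP-D3(BJ)/def2-SVP in the gas phase. The next step along the sequence brings a 32.1 kcal/mol barrier above the reactant at its lowest located minimum, in free energy (harmonic, 1 atm) at ωB97M-V/def2-TZVP//B3LYP-D3(BJ)/def2-SVP in the gas phase, and a change of standard state brings a 32.1 kcal/mol barrier above the reactant at its lowest located minimum, in free energy (harmonic, 1 M) at ωB97M-V/def2-TZVP//B3LYP-D3(BJ)/def2-SVP in the gas phase. A separate treatment of the low modes brings a 31.6 kcal/mol barrier above the reactant at its lowest located minimum, in free energy (low modes after Grimme, 1 atm) at ωB97M-V/def2-TZVP//B3LYP-D3(BJ)/def2-SVP in the gas phase. With the standard state changed as well, the calculation has a 31.6 kcal/mol barrier above the reactant at its lowest located minimum, in free energy (low modes after Grimme, 1 M) at ωB97M-V/def2-TZVP//B3LYP-D3(BJ)/def2-SVP in the gas phase.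

A parallel view comes from the method that made the geometries. At B3LYP-D3(BJ)/def2-SVP in the gas phase, electronic energy with zero-point energy in place of electronic energy lowers the barrier, counted from the reactant at its lowest located minimum, by 1.5 kcal/mol. At B3LYP-D3(BJ)/def2-SVP in the gas phase, enthalpy in place of electronic energy lowers the barrier, counted from the reactant at its lowest located minimum, by 2.0 kcal/mol. At B3LYP-D3(BJ)/def2-SVP in the gas phase, free energy (low modes after Grimme, 1 M) in place of electronic energy moves the barrier, counted from the reactant at its lowest located minimum, by 0.8 kcal/mol: the two values count as about the same.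

The method can also change while the structures stay. Keeping the structures of the saddle point and of the minima on both sides as B3LYP-D3(BJ)/def2-SVP gave them, the barrier in electronic energy above the reactant at its lowest located minimum in the gas phase is 27.6 kcal/mol at B3LYP-D3(BJ)/def2-SVP, 29.3 kcal/mol at B3LYP/6-31G(d), 29.2 kcal/mol at PBE0-D3(BJ)/def2-TZVP, 32.8 kcal/mol at ωB97X-D/def2-TZVP and 32.4 kcal/mol at ωB97M-V/def2-TZVP. Each other method can be set beside the one that made the geometries. Set against B3LYP-D3(BJ)/def2-SVP, B3LYP/6-31G(d)//B3LYP-D3(BJ)/def2-SVP raises the barrier, counted from the reactant at its lowest located minimum, by 1.7 kcal/mol; both barriers are in electronic energy in the gas phase. Set against B3LYP-D3(BJ)/def2-SVP, PBE0-D3(BJ)/def2-TZVP//B3LYP-D3(BJ)/def2-SVP raises the barrier, counted from the reactant at its lowest located minimum, by 1.6 kcal/mol; both barriers are in electronic energy in the gas phase. Set against B3LYP-D3(BJ)/def2-SVP, ωB97X-D/def2-TZVP//B3LYP-D3(BJ)/def2-SVP raises the barrier, counted from the reactant at its lowest located minimum, by 5.2 kcal/mol; both barriers are in electronic energy in the gas phase.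

What remains is where the step leads. The path ends with a -13.5 kcal/mol reaction energy between the minima at the two ends of the path, in electronic energy at ωB97M-V/def2-TZVP//B3LYP-D3(BJ)/def2-SVP in the gas phase. The same two ends carry a -11.0 kcal/mol reaction energy between the minima at the two ends of the path, in electronic energy at B3LYP-D3(BJ)/def2-SVP in the gas phase. The step also has a -15.1 kcal/mol reaction energy between the reactant and the product, each at its lowest located minimum, in electronic energy at ωB97M-V/def2-TZVP//B3LYP-D3(BJ)/def2-SVP in the gas phase. The blind forecast of -20.0 kcal/mol for the reaction energy in electronic energy between the reactant and the product, each at its lowest located minimum at ωB97M-V/def2-TZVP//B3LYP-D3(BJ)/def2-SVP in the gas phase turned out 4.9 kcal/mol too low.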